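The forecaster could see the two drawn structures, the list of bonds that change, and the method to be used; it could see no energy, no distance and no bond order. The reaction is `O[CH:7]([OH:4])[N:8]1C[O:6]1>>O[CH:7]1[O:6]C[N:8]1[OH:4]`. In the reactant `O[CH:7]([OH:4])[N:8]1C[O:6]1`, C7 carries two hydroxyl groups, one of them O4, and is bonded to N8. N8 and O6 belong to a three-membered ring that a methylene carbon completes. In the product `O[CH:7]1[O:6]C[N:8]1[OH:4]`, C7 keeps one hydroxyl group and sits in a four-membered ring with O6, the methylene carbon and N8, and the hydroxyl oxygen O4 is bonded to N8. Four bonds differ between the two drawings. N8-O4 forms and C7-O6 forms. N8-O6 breaks and C7-O4 breaks. The four reacting atoms, C7, O4, N8 and O6, make up a ring of four at the transition state.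

The forecaster reasoned that N8-O6 should be the easiest of the four bonds to stretch, since it thought the nitrogen-oxygen bond of a three-membered ring to be weak. It expected the ring oxygen O6, once loosened, to attack C7 readily, because in the forecaster's view a carbon bearing two oxygens and a nitrogen would be electrophilic. The forecaster judged the shift of O4 from C7 to N8 to be the costly part, since the hydroxyl group would have to leave carbon with no proton transfer to help. It reasoned that N8 would have to accept O4 while its own ring bond was only partly broken. The forecaster argued that a cyclic arrangement of four atoms should demand much deformation and should leave the migrating oxygens poorly aligned. From this it expected a high barrier, with only some relief expected from opening the small ring. For the geometry it expected N8-O6 to be clearly elongated and C7-O6 to be still long. The forecaster assumed that bond breaking and bond making would be roughly balanced, and it therefore expected a central transition state.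

Now the calculation, geometry first. The saddle point shows N8-O4 at 1.78 Å and C7-O6 at 2.29 Å and N8-O6 at 2.02 Å and C7-O4 at 1.94 Å at the transition state. For what follows, charges are IAO charges and bond orders are Wiberg bond orders in the IAO basis, at B3LYP-D3(BJ)/def2-SVP on the data set's geometries. Among the two forming bonds, the bond order of N8-O4 at the transition state, 0.56, is larger than that of C7-O6, 0.15. Among the two breaking bonds, the bond order of N8-O6 at the transition state, 0.29, and that of C7-O4, 0.31, are about the same. On how far each forming bond has changed: N8-O4 has made 53% of its change in bond order at the transition state, and C7-O6 has made 14% of its change in bond order. On the breaking bonds: N8-O6 has made 72% of its change in bond order, and C7-O4 has made 69% of its change in bond order. Bond breaking thus runs ahead of bond making, whereas the forecaster had assumed that the two would be roughly balanced. Over the whole set, the four forming and breaking bonds have made 52% of their change in bond order on average. The calculation also gives a synchronicity of 0.76 at the transition state. The two oxygens carry a charge of -0.55 e on O6 at the transition state and a charge of -0.52 e on O4, and the carbon between them carries a charge of 0.39 e on C7.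

The energies need a convention: barriers are counted from the reactant as the data set optimised it on its own; unless something else is named they are given in electronic energy, in the gas phase, at B3LYP-D3/TZVP. The RGD1 data set gives the energies, at B3LYP-D3/TZVP; ours, on the set's geometries, are the bond orders and charges, at B3LYP-D3(BJ)/def2-SVP; the set assigned the saddle point to this reaction with a trained classifier, and it reports no path followed from it at a DFT level. The calculation gives a barrier in electronic energy at B3LYP-D3/TZVP in the gas phase (above the reactant as the data set optimised it on its own) that comes to 52.2 kcal/mol. Between the two sides it gives a 0.6 kcal/mol reaction energy in electronic energy at B3LYP-D3/TZVP in the gas phase (between the molecules of the two sides, each as the data set optimised it on its own). For the way back it gives a 51.5 kcal/mol reverse barrier in electronic energy at B3LYP-D3/TZVP in the gas phase (above the product as the data set optimised it on its own).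

The verdicts come item by item. On the barrier: the blind forecast of 58.0 kcal/mol for the barrier in electronic energy at B3LYP-D3/TZVP in the gas phase (above the reactant as the data set optimised it on its own) was 5.8 kcal/mol too high. On the breaking ring bond: the blind forecast of 1.85 Å for N8-O6 at the transition state was 0.17 Å too short. On the forming carbon-oxygen bond: the forecast of 1.95 Å for C7-O6 was 0.34 Å too short. On the position of the saddle point: the blind forecast that the transition state would be central holds: this is a central transition state.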